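Which groups sit at the reacting atoms? In the diazo compound `c1ccc([CH:7]=[N+:2]=[N-:3])cc1`, C7 carries a phenyl ring and one hydrogen and is drawn double-bonded to N2, which bears the formal plus charge; N3, at the end of the chain, bears the formal minus charge. In the alkene `C/[CH:1]=[CH:9]/C=O`, C1 carries a methyl group and one hydrogen, C9 carries a formyl group and one hydrogen, and the methyl and formyl groups are drawn trans across the double bond C9-C1.

What is the step as drawn? It is `c1ccc([CH:7]=[N+:2]=[N-:3])cc1.C/[CH:1]=[CH:9]/C=O>>C[C@@H:1]1[N:3]=[N:2][C@@H:7](c2ccccc2)[C@H:9]1C=O`.

As drawn, from left to right, this step is a 1,3-dipolar cycloaddition of a diazo compound to an alkene.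

Which bonds form? Two bonds form, both between the two molecules. C7, the carbon with the phenyl ring, joins C9, the carbon with the formyl group, and C7-C9 is a new bond. N3, the terminal nitrogen, joins C1, the carbon with the methyl group, and N3-C1 is a new bond.

What happens to the bonds already there? C7-N2 drops to a single bond. C9-C1 drops to a single bond. N3-N2 is drawn double on both sides of the arrow, and neither nitrogen carries a formal charge in the product.

What is new in the product? It holds a five-membered ring of three carbons and two adjacent nitrogens. On its three carbons stand the phenyl ring at C7, the formyl group at C9 and the methyl group at C1, with C9 between the other two; each of these carbons keeps one hydrogen and is drawn as a stereocentre.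

Geometries from B3LYP-D3(BJ)/def2-SVP; on them electronic energies in the gas phase, barriers from the separated molecules.

The barrier of this step: 20.2 kcal/mol at B3LYP/def2-SVP; 10.6 kcal/mol at B3LYP-D3(BJ)/def2-SVP; the move, -9.6 kcal/mol.

The 633 steps of its class computed alike show -8.4 kcal/mol in the median for that change, eight of ten between -10.2 kcal/mol and -6.8 kcal/mol: this step lies inside that span.

For a next step of this class computed alike: add the class's median to the barrier at B3LYP/def2-SVP and allow for 1.8 kcal/mol: so near the sum came to the barrier at B3LYP-D3(BJ)/def2-SVP in eight of ten or more of these steps.

For this step the sum is 11.8 kcal/mol and the barrier at B3LYP-D3(BJ)/def2-SVP 10.6 kcal/mol: 1.2 kcal/mol apart, within the allowance.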